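In `COC(OC)[CH2:9][C:2]Cl>>COC(OC)/[CH:9]=[CH:2]/Cl`, one bond has to be made and one has to be broken. H9-C2 forms. H9-C9 breaks. The step drawn here, read from left to right, is a 1,2-shift of hydrogen in a singlet carbene. The reactant is an open chain of three carbons, counted from the carbene end: C2, C9 and the carbon of the dimethoxymethyl group. C2 is the carbene carbon. It has two substituents as drawn, the chlorine atom and C9, and it carries no hydrogen. C9 is a methylene carbon: it holds H9, a second hydrogen that has no label and takes no part in the bond changes, C2, and the carbon of the dimethoxymethyl group. That carbon bears its own hydrogen and two methoxy groups, and none of its bonds stands among those that change. Both species are neutral as drawn, hold no ring and contain the same atoms. The chlorine stays on C2 and the dimethoxymethyl group stays on C9 from one side of the arrow to the other. H9 is the atom that travels: it leaves C9 and ends on C2, and these two carbons are directly bonded in both structures, so no third atom lies between them. In the product, C9-C2 rises to a double bond. C2 now bears the chlorine and the former H9, C9 bears its remaining hydrogen and the dimethoxymethyl group, and the chlorine and the dimethoxymethyl group stand trans across the new double bond as drawn. The geometries come from B3LYP-D3(BJ)/def2-SVP; the barriers, electronic energies in the gas phase, count from the reactant at its lowest located minimum. This step's barrier reads 12.0 kcal/mol at B3LYP/def2-SVP and 12.5 kcal/mol at B3LYP-D3(BJ)/def2-SVP, a move by +0.5 kcal/mol. Eight of ten of the 117 steps of its class computed alike show a move between 0.0 kcal/mol and +1.3 kcal/mol, with a median of +0.3 kcal/mol: this step lies inside that span. Between B3LYP/def2-SVP and B3LYP-D3(BJ)/def2-SVP the class's median move is small, +0.3 kcal/mol: on a next step of this class computed alike it is the allowance that counts: 1.0 kcal/mol around the barrier at B3LYP/def2-SVP with the median added, as in eight of ten or more of these steps. For this step too the sum came within the allowance: 12.3 kcal/mol, 0.2 kcal/mol from its barrier at B3LYP-D3(BJ)/def2-SVP; without the median added the miss is 0.5 kcal/mol; this step is itself among the 117 steps counted.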